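`[CH2:3]=[CH2:9].C[O:4][C:1](N)(OO)[OH:2]`

A: How high is the barrier of this step, and how much does the number depend on the level of theory?

B: Start with the ring of atoms in which the bonds change: at the saddle point C3, C9, O4, C1, O2 and H2 form a ring of six atoms. To see where those atoms come from, look at the two reactants. In `[CH2:3]=[CH2:9]` the carbons C3 and C9 share a double bond. In `C[O:4][C:1](N)([OH:2])OO` the carbon C1 carries four groups: O4 with its methyl group, O2 with its hydrogen H2, an amino group and a peroxy group.

Now walk around the ring. C3-H2 forms, and C9-O4 forms as well. H2-O2 breaks, and O4-C1 breaks too. C1-O2 rises to a double bond, and C9-C3 drops to a single bond. The hydrogen H2 has passed from O2 to C3, and O4 with its methyl group has passed from C1 to C9. The two molecules that leave are `NC(=O)OO` and `CCOC`.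

The saddle point and the minima on both sides were optimised at B3LYP-D3(BJ)/def2-SVP, and every other level is a single point on those geometries. That leaves three questions for you. How high is the barrier at the level of the geometry? What do the other two levels give on the same structures? And how large is the shift at each of them?

Let us fix the convention: barriers are counted from the separated molecules; unless something else is named they are given in electronic energy, in the gas phase, at B3LYP-D3(BJ)/def2-SVP. The step at the level of the geometry has a 36.5 kcal/mol barrier in electronic energy above the separated molecules at B3LYP-D3(BJ)/def2-SVP in the gas phase. The structures stay as they are for the next single point, which gives a 45.5 kcal/mol barrier in electronic energy above the separated molecules at M06-2X/def2-TZVP//B3LYP-D3(BJ)/def2-SVP in the gas phase. The remaining single point gives a 44.0 kcal/mol barrier in electronic energy above the separated molecules at ωB97M-V/def2-TZVP//B3LYP-D3(BJ)/def2-SVP in the gas phase.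

What about the two sides of the step, leaving the saddle point aside? Here the calculation has a -25.4 kcal/mol reaction energy in electronic energy between the separate, relaxed molecules of the two sides at B3LYP-D3(BJ)/def2-SVP in the gas phase. The next single point gives a -22.3 kcal/mol reaction energy in electronic energy between the separate, relaxed molecules of the two sides at M06-2X/def2-TZVP//B3LYP-D3(BJ)/def2-SVP in the gas phase. The remaining one gives a -23.1 kcal/mol reaction energy in electronic energy between the separate, relaxed molecules of the two sides at ωB97M-V/def2-TZVP//B3LYP-D3(BJ)/def2-SVP in the gas phase.

Now return to the barrier and to the second half of your question, taking the levels in the same order. Set against B3LYP-D3(BJ)/def2-SVP, M06-2X/def2-TZVP//B3LYP-D3(BJ)/def2-SVP raises the barrier, counted from the separated molecules, by 9.1 kcal/mol, both in electronic energy in the gas phase. In the same terms, set against B3LYP-D3(BJ)/def2-SVP, ωB97M-V/def2-TZVP//B3LYP-D3(BJ)/def2-SVP raises the barrier, counted from the separated molecules, by 7.6 kcal/mol, both in electronic energy in the gas phase.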